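`N#C[C:2]#[N+:7][O-:6].C[C:5](C1CC1)=[S:3]`

The bonds of this step change within a ring of five atoms: C2, S3, C5, O6 and N7. The reaction as drawn is `N#C[C:2]#[N+:7][O-:6].C[C:5](C1CC1)=[S:3]>>C[C@@:5]1(C2CC2)[O:6][N:7]=[C:2](C#N)[S:3]1`. As drawn, from left to right, this step is a 1,3-dipolar cycloaddition of a nitrile oxide to a thiocarbonyl group.

Three of the ring atoms, C2, N7 and O6, come from the nitrile oxide, and two, C5 and S3, come from the thiocarbonyl compound. In `N#C[C:2]#[N+:7][O-:6]`, C2 carries the cyano group and is joined by a triple bond to N7, which bears the formal positive charge; O6, bonded to N7, bears the formal negative charge. In `C[C:5](C1CC1)=[S:3]`, C5 carries a methyl group and a cyclopropyl group and is joined by a double bond to S3. Two bonds form, C2-S3 and O6-C5, and these close the ring of `C[C@@:5]1(C2CC2)[O:6][N:7]=[C:2](C#N)[S:3]1`. In that structure S3-C5 drops to a single bond, and C2-N7 is drawn as a double bond. C5 keeps its methyl and cyclopropyl groups and holds both S3 and O6, while C2 keeps the cyano group outside the ring.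

The setting, unless another is named: electronic energy, B3LYP-D3(BJ)/def2-SVP, the gas phase, with a barrier measured from the complex of the two partners. The charges are IAO charges and the bond orders are of Wiberg's kind, in the IAO basis.

On the path, the atoms to look at are C2 and S3 on one side and O6 and C5 on the other: 3% of the way along the stretch of the path in which the bonds change, the electronic energy at B3LYP-D3(BJ)/def2-SVP in the gas phase lies 6.2 kcal/mol above the complex of the two partners; C2-S3 measures 2.73 Å (bond order 0.07), O6-C5 measures 2.65 Å (0.05).

Where does the transition state lie? The transition state comes at 28% of the stretch of the path in which the bonds change. How high does it stand? The calculation arrives at a 9.6 kcal/mol barrier above the complex of the two partners, in electronic energy at B3LYP-D3(BJ)/def2-SVP in the gas phase. Beside it stands an 11.1 kcal/mol barrier above the complex of the two partners, in electronic energy at ωB97M-V/def2-TZVP//B3LYP-D3(BJ)/def2-SVP in the gas phase. How far have the forming bonds come, taken as a pair, at the transition state? At the transition state the two forming bonds stand, on average, at 23% of their change in bond order; under 40% counts as early and over 60% as late, so it is early; the per cent of the stretch measures something else, the place on the way.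

Do the two new bonds change together, or one after the other? Along the path C2-S3 changes before O6-C5. How far along the stretch does each new bond reach the midpoint of its change? C2-S3 reaches half of its change at 43% of the stretch of the path in which the bonds change, and O6-C5 reaches half of its change at 61% of that stretch. Along the path the bonds change in one stage.

Then the pair to look at is C2-S3 and O6-C5: 76% of the way along the stretch of the path in which the bonds change, the electronic energy at B3LYP-D3(BJ)/def2-SVP in the gas phase lies 10.3 kcal/mol below the complex of the two partners; C2-S3 measures 1.92 Å (bond order 0.88), O6-C5 measures 1.91 Å (0.59). From the point at 76% of that stretch the energy has 17.7 kcal/mol yet to fall to the minimum at the product end of the path. The calculation finds a reaction energy of -28.0 kcal/mol between the minima at the two ends of the path, in electronic energy at B3LYP-D3(BJ)/def2-SVP in the gas phase. This step's reaction energy is better taken from ωB97M-V/def2-TZVP, which on the same geometries gives -40.5 kcal/mol.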